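What exactly changes, atom by atom, between the two sides of this step?

Take the drawing and look at the groups around the reacting atoms: `Cl[C:9]#[N+:5][N-:7]c1ccccc1.N#CC[CH:4]=[CH2:2]>>N#CC[C@H:4]1[C:9](Cl)=[N:5][N:7](c2ccccc2)[CH2:2]1`. As drawn, from left to right, this step is a 1,3-dipolar cycloaddition of a nitrile imine to an alkene.

The nitrile imine `Cl[C:9]#[N+:5][N-:7]c1ccccc1` has a chlorine on C9 and a phenyl ring on N7. C9 is joined by a triple bond to N5, which is drawn with a formal positive charge, and N7, next to it, is drawn with a formal negative charge. The alkene `N#CC[CH:4]=[CH2:2]` is a short nitrile with C4-C2 as its carbon-carbon double bond. C2 is the methylene end of that double bond, with two hydrogens, while C4 bears one hydrogen and a cyanomethyl group, a methylene carrying the cyano group.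

The reacting atoms pair up across the two molecules. C9, the carbon with the chlorine, pairs with C4, the carbon with the cyanomethyl group, and N7, the nitrogen with the phenyl ring, pairs with the methylene end C2.

The product side holds one molecule, `N#CC[C@H:4]1[C:9](Cl)=[N:5][N:7](c2ccccc2)[CH2:2]1`. Two bonds form: C9-C4 and N7-C2. No bond breaks outright as drawn. C4-C2 drops to a single bond, and the triple bond at C9 is drawn as a double bond to N5. The drawing of the product carries neither formal charge. The product holds a new ring of five atoms. C4 is drawn as a stereocentre of one configuration.

In this class two molecules become one; a reaction energy here is the product side's energy less the reactant side's, taken between the separate, relaxed molecules of the two sides; geometries, harmonic frequencies and energies are all computed at B3LYP-D3(BJ)/def2-SVP in the gas phase; 298.15 K, every species an ideal gas at 1 atm. This step's reaction energy is -71.0 kcal/mol in electronic energy and -52.6 kcal/mol in free energy: a correction of +18.4 kcal/mol. The entropy term alone comes to +14.6 kcal/mol: the product is one molecule where two moved and turned freely, and that motion is now vibration; zero-point energy and thermal enthalpy make up the other +3.8 kcal/mol of the correction. Class aside, over 22,021 computed steps in which two molecules become one, none larger than 28 non-hydrogen atoms, the median of the corrections is +18.1 kcal/mol and four in five fall between +16.1 kcal/mol and +19.7 kcal/mol; a step of an unknown class can go by this: add 18.1 kcal/mol to its electronic reaction energy, give or take 2.0 kcal/mol. That count is mostly of cycloadditions, though, and a whole class of any kind can lie outside its margin, often at about 15 kcal/mol. Within the class, over 324 counted steps, the correction has its median at +19.0 kcal/mol; +18.1 kcal/mol to +20.4 kcal/mol holds four of five; the step told here stands inside that range. The finer rule puts the reaction energy in free energy of a further step of the class at its electronic reaction energy plus 19.0 kcal/mol, margin 1.4 kcal/mol (how far that range reaches from its median); such a margin covers the correction alone and says nothing of how accurate either reaction energy is. The coarser rule, worked on this step, gives -52.9 kcal/mol where the calculation has -52.6 kcal/mol: 0.3 kcal/mol apart, inside the coarser rule's margin of 2.0 kcal/mol. The class's rule, worked likewise: -71.0 kcal/mol plus 19.0 kcal/mol gives -52.0 kcal/mol, 0.6 kcal/mol from the computed -52.6 kcal/mol, inside the class's margin of 1.4 kcal/mol; the nearer estimate is the coarser one.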